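The question is which bonds change between the named atoms when this alkene meets this peracid, what barrier the step carries, and what margin to keep for a further reaction of its class. The reaction, with the groups on its reacting atoms as drawn, is `CNC(=O)[CH:9]=[CH2:3].FC(F)(F)[C:5](=[O:7])[O:6][OH:2]>>CNC(=O)[C@@H:9]1[CH2:3][O:2]1.FC(F)(F)[C:5]([OH:7])=[O:6]`. The step drawn here, read from left to right, is an epoxidation of an alkene by a peracid (the Prilezhaev reaction). The alkene is `[CH2:3]=[CH:9]C(=O)NC`, an amide of acrylic acid. Its double bond joins C9 and C3. C9 bears one hydrogen and the amide carbonyl carbon, and the amide nitrogen carries a methyl group and a hydrogen. C3 is a methylene end with two hydrogens. The peracid is `[O:7]=[C:5]([O:6][OH:2])C(F)(F)F`. Its trifluoromethyl group is attached to C5, and C5 has a double bond to O7 and a single bond to O6. O6 is joined to O2, and O2 bears H2. O2 is the oxygen that the alkene takes up. The new bonds C3-O2 and C9-O2 both go to this one atom, and C3-C9 drops to a single bond. The O2-O6 bond breaks, and the O2-H2 bond breaks in the same step. H2 ends up on the carbonyl oxygen of the peracid: H2-O7 forms, C5-O7 drops to a single bond, and O6-C5 rises to a double bond. The amide group, its methyl group and the trifluoromethyl group keep all their bonds. New in `CNC(=O)[C@@H:9]1[CH2:3][O:2]1` is a three-membered ring of two carbons and one oxygen, an epoxide, drawn with a defined stereocentre. In that product C9 bears O2, C3, one hydrogen and the amide group, and C3 bears O2, C9 and two hydrogens. The other product, `[O:6]=[C:5]([OH:7])C(F)(F)F`, is trifluoroacetic acid, with O6 as its carbonyl oxygen and the former H2 on O7. In this class two molecules meet at the saddle point; level, geometries and harmonic frequencies: B3LYP-D3(BJ)/def2-SVP; ideal gases, 298.15 K, 1 atm each; barriers count from the separated molecules. The Gibbs free energy of activation is the electronic barrier plus the changes in zero-point energy and thermal enthalpy, plus the entropy term, which is minus the temperature times the change in entropy. A correction of +10.8 kcal/mol leads from 8.9 kcal/mol in electronic energy to 19.7 kcal/mol in free energy. By itself the entropy term is +10.9 kcal/mol: two molecules that moved freely are one unit at the saddle point, and that motion is now vibration. Four in five of 177 counted reactions of the class show a correction from +10.2 kcal/mol to +11.8 kcal/mol, median +10.8 kcal/mol; here it lies inside that range. A margin of 1.0 kcal/mol around the electronic barrier plus 10.8 kcal/mol took in at least four in five of these reactions: keep it for a further reaction. 8.9 kcal/mol plus 10.8 kcal/mol makes 19.7 kcal/mol; computed: 19.7 kcal/mol; the gap, 0.0 kcal/mol, lies inside the margin.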